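I begin where any chemist begins, at the reactant end of the path, with the two molecules as drawn. The scheme is `Clc1ccc([NH2+:3][BH3-:1])cc1.[CH2:6]=[O:5]>>Clc1ccc([NH:3][BH2:1])cc1.[CH3:6][OH:5]`. As drawn, from left to right, this step is a transfer of two hydrogens from an amine borane to a carbonyl group.

The amine borane `[BH3-:1][NH2+:3]c1ccc(Cl)cc1` is a benzene ring with a chlorine on one carbon and, on the carbon opposite, a nitrogen, N3. N3 carries a positive formal charge and holds H3, and its neighbour B1 carries a negative formal charge and holds H1 along with two other hydrogens. The carbonyl partner `[CH2:6]=[O:5]` is C6 double-bonded to O5, with two hydrogens on C6.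

Now read across the arrow. H3 has to come off N3 and end up on O5, and H1 has to come off B1 and end up on C6. So two bonds form, H3-O5 and H1-C6, and two break, H3-N3 and B1-H1. C6-O5 drops to a single bond. On the right stand `[BH2:1][NH:3]c1ccc(Cl)cc1`, with B1 still joined to N3, and `[CH3:6][OH:5]`, and neither formal charge is left on the drawing. The chlorine and the ring stay as they are on both sides of the arrow, so the atoms to watch are N3, B1, C6, O5, H3 and H1.

What I want from the calculation is the height of the climb, the place of its top, and the progress of the four bonds there. Two conventions come in here. What follows is electronic energy at B3LYP-D3(BJ)/def2-SVP in the gas phase, with each barrier counted from the complex of the two partners, wherever nothing else is named. The bond orders are of Wiberg's kind, in the IAO basis.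

Look at H3-O5 and H1-C6, and at H3-N3 and B1-H1 beside them. At 24% of the stretch of the path in which the bonds change, the electronic energy at B3LYP-D3(BJ)/def2-SVP in the gas phase is 5.4 kcal/mol above the complex of the two partners, with H3-O5 at 1.59 Å (bond order 0.14), H1-C6 at 1.68 Å (0.20), H3-N3 at 1.06 Å (0.75), B1-H1 at 1.26 Å (0.75).

Where does the transition state lie? The transition state lies at 39% of the stretch of the path in which the bonds change.

How high is the climb to it? The calculation gives a 6.8 kcal/mol barrier at B3LYP-D3(BJ)/def2-SVP in the gas phase, in electronic energy, above the complex of the two partners, and beside it stands an 11.4 kcal/mol barrier at ωB97M-V/def2-TZVP//B3LYP-D3(BJ)/def2-SVP in the gas phase, in electronic energy, above the complex of the two partners.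

How far have the four bonds come at the transition state? At the transition state the four forming and breaking bonds stand, on average, at 34% of their change in bond order; under 40% counts as early and over 60% as late, so it is early; the per cent of the stretch measures something else, the place on the way. Along the path the bonds change in one stage.

Now look again at H3-O5 and H3-N3, the two bonds that share H3, and at H1-C6 and B1-H1, the two that share H1. At 49% of the stretch of the path in which the bonds change, the electronic energy at B3LYP-D3(BJ)/def2-SVP in the gas phase is 1.9 kcal/mol above the complex of the two partners, with H3-O5 at 1.15 Å (bond order 0.52), H1-C6 at 1.24 Å (0.64), H3-N3 at 1.35 Å (0.36), B1-H1 at 1.49 Å (0.31). From the point at 49% of that stretch the energy has 27.1 kcal/mol yet to fall to the minimum at the product end of the path. The path as a whole has a reaction energy of -25.2 kcal/mol at B3LYP-D3(BJ)/def2-SVP in the gas phase, in electronic energy, between the minima at the two ends of the path.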